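How high is the barrier when this diazo compound meets this imine, and which bonds change on the way?

Here is the reaction as drawn: `CC(=O)[CH:3]=[N+:2]=[N-:8].C/[N:7]=[CH:6]/CC(F)F>>CC(=O)[C@@H:3]1[N:2]=[N:8][N:7](C)[C@H:6]1CC(F)F`. As drawn, from left to right, this step is a 1,3-dipolar cycloaddition of a diazo compound to an imine.

Let us read the groups off the two molecules. In the diazo compound, C3 carries one hydrogen and an acetyl group, so a carbonyl carbon stands directly next to the reacting carbon. C3 is doubly bonded to N2, which bears a formal positive charge. N2 is doubly bonded to the terminal atom N8, which bears a formal negative charge. In the imine, N7 carries a methyl group and is doubly bonded to C6. C6 carries one hydrogen and a methylene group, and that methylene carbon is joined to a carbon bearing two fluorine atoms and one hydrogen. Neither fluorine sits on a reacting atom.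

Now the bonds. Two new bonds form: C3-C6 forms between the diazo carbon and the imine carbon, and N8-N7 forms between the terminal nitrogen and the imine nitrogen. C3-N2 drops to a single bond, and C6-N7 drops to a single bond. N2 and N8 stay joined in the drawing, by a double bond on both sides. At the saddle point the reacting atoms form a ring of five atoms, and the acetyl carbonyl group there is s-cis to the C3-N2 bond.

What is new in the product is a five-membered ring of C3, N2, N8, N7 and C6, with no formal charge on any ring atom. C3 keeps its acetyl group and C6 its fluorinated chain, and both are drawn as stereocentres.

In this class two molecules meet at the saddle point; level, geometries and harmonic frequencies: B3LYP-D3(BJ)/def2-SVP, gas phase; both barriers count from the separated molecules. Added here is the change in zero-point energy, the energy that a molecule's vibrations keep even at absolute zero. This reaction's barrier: 18.4 kcal/mol in electronic energy, 20.1 kcal/mol with zero-point energy; the correction is +1.7 kcal/mol. In the 54 reactions counted for this class the median correction is +1.7 kcal/mol, four in five from +1.2 kcal/mol to +2.1 kcal/mol. Among these reactions a correction of +1.7 kcal/mol brought the electronic barrier to the one with zero-point energy, within a margin of 0.5 kcal/mol, in at least four cases in five. Here: 20.1 kcal/mol by the sum, 20.1 kcal/mol by the calculation: 0.0 kcal/mol apart, inside the margin.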